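The question: how far does the barrier of this step differ from level to level, with the structures optimised once?

In `O=C1CC[N+:5](=[CH2:6])[N-:2]1.CS[C:9]#[C:1]C>>CS[C:9]1=[C:1](C)[N:2]2C(=O)CC[N:5]2[CH2:6]1`, the left-hand molecule is a five-membered ring. N5 carries the positive formal charge and is doubly bonded to the methylene end C6. N2, its ring neighbour, carries the negative formal charge and is bonded to the carbonyl carbon of the ring. The right-hand molecule is an alkyne with a methylthio group on C9 and a methyl group on C1.

Two bonds form as drawn: C6-C9 joins the methylene end to the sulfur-bearing alkyne carbon, and N2-C1 joins the anionic nitrogen to the methyl-bearing one. C6-N5 drops to a single bond. C9-C1, triple on the left, is double on the right. The product has two five-membered rings that share the nitrogen-nitrogen bond.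

As drawn, from left to right, this step is a 1,3-dipolar cycloaddition of an azomethine imine to an alkyne.

The saddle point and the minima on both sides were optimised at B3LYP-D3(BJ)/def2-SVP, and every other level is a single point on those geometries. What does the dispersion term do to the barrier? What does each of the other two levels do to it? How high is the barrier at each level, and what is the reaction energy?

What follows is electronic energy at B3LYP-D3(BJ)/def2-SVP in the gas phase, with each barrier counted from the separated molecules, wherever nothing else is named. Take the dispersion term to begin with: at B3LYP-D3(BJ)/def2-SVP, in electronic energy, the D3(BJ) dispersion term lowers the barrier, counted from the separated molecules, by 9.2 kcal/mol. Now to another functional with another basis set: from B3LYP-D3(BJ)/def2-SVP to M06-2X/6-31G(d)//B3LYP-D3(BJ)/def2-SVP the barrier, counted from the separated molecules, rises by 1.8 kcal/mol; both barriers are in electronic energy in the gas phase. The third functional comes with a third basis set: from B3LYP-D3(BJ)/def2-SVP to ωB97X-D/def2-TZVP//B3LYP-D3(BJ)/def2-SVP the barrier, counted from the separated molecules, rises by 7.2 kcal/mol; both barriers are in electronic energy in the gas phase.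

Now the barriers themselves, in the same order of levels. The calculation opens with a barrier that comes to 2.8 kcal/mol in electronic energy above the separated molecules at B3LYP-D3(BJ)/def2-SVP in the gas phase. Next stands a barrier that comes to 12.0 kcal/mol in electronic energy above the separated molecules at B3LYP/def2-SVP//B3LYP-D3(BJ)/def2-SVP in the gas phase. Then comes a barrier that comes to 4.6 kcal/mol in electronic energy above the separated molecules at M06-2X/6-31G(d)//B3LYP-D3(BJ)/def2-SVP in the gas phase. The series closes with a barrier that comes to 10.0 kcal/mol in electronic energy above the separated molecules at ωB97X-D/def2-TZVP//B3LYP-D3(BJ)/def2-SVP in the gas phase.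

The two ends of the step remain, again level by level. Here the computed figure is a reaction energy of -62.2 kcal/mol in electronic energy between the separate, relaxed molecules of the two sides at B3LYP-D3(BJ)/def2-SVP in the gas phase. Beside it stands a reaction energy of -53.4 kcal/mol in electronic energy between the separate, relaxed molecules of the two sides at B3LYP/def2-SVP//B3LYP-D3(BJ)/def2-SVP in the gas phase. The third entry is a reaction energy of -64.1 kcal/mol in electronic energy between the separate, relaxed molecules of the two sides at M06-2X/6-31G(d)//B3LYP-D3(BJ)/def2-SVP in the gas phase. The fourth is a reaction energy of -59.1 kcal/mol in electronic energy between the separate, relaxed molecules of the two sides at ωB97X-D/def2-TZVP//B3LYP-D3(BJ)/def2-SVP in the gas phase.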